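Class, take a first look at the drawing: `CC/[CH:3]=[N+:5](/C)[CH2-:9].c1cc([C:7]#[CH:4])ccn1>>CC[C@H:3]1[N:5](C)[CH2:9][CH:4]=[C:7]1c1ccncc1`. The forecaster's first thought was that electrons should flow from the left-hand molecule into the right-hand one. As drawn, from left to right, this step is a 1,3-dipolar cycloaddition of an azomethine ylide to an alkyne. Partner A is `[CH2-:9]/[N+:5](C)=[CH:3]\CC`, which bears C3, N5 and C9, and partner B is `[CH:4]#[C:7]c1ccncc1`, which bears C4 and C7. C3-C7 and C9-C4 are the two new bonds, and they close a five-membered ring.

How high a barrier would you write down from this? The forecaster reasoned that partner A bears only alkyl groups and should have a high-lying occupied orbital. Next it reasoned that the pyridine ring on C7 should pull electron density out of the alkyne. The forecaster argued that this pairing would keep the barrier low. It assumed that an alkyne would be a somewhat less reactive partner than an activated alkene. It also judged that setting the ethyl-bearing C3 against the pyridyl-bearing C7 would add some cost.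

And what would you say about the forming bonds? The forecaster pictured C9 as an unsubstituted methylene end and C4 as the terminal alkyne carbon with the larger accepting coefficient. It expected C9-C4 to be noticeably shorter at the transition state than C3-C7, which would join two substituted carbons. The forecaster concluded that a strongly exothermic ring closure and a low barrier should make the transition state early, with both forming bonds still long.

Now we turn to the calculation, and what follows is electronic energy at ωB97M-V/def2-TZVP on geometries from B3LYP-D3(BJ)/def2-SVP in the gas phase, with each barrier counted from the complex of the two partners, wherever nothing else is named. How many stages do you find on the way from the partners to the ring? The path has a single stage. How high is the climb? The calculation gives a 3.2 kcal/mol barrier at ωB97M-V/def2-TZVP//B3LYP-D3(BJ)/def2-SVP in the gas phase, in electronic energy, above the complex of the two partners. The blind forecast of 10.0 kcal/mol for the barrier in electronic energy above the complex of the two partners at ωB97M-V/def2-TZVP//B3LYP-D3(BJ)/def2-SVP in the gas phase proved 6.8 kcal/mol too high. For the ring closure as a whole, you can set down a -81.6 kcal/mol reaction energy at ωB97M-V/def2-TZVP//B3LYP-D3(BJ)/def2-SVP in the gas phase, in electronic energy, between the minima at the two ends of the path.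

What does it cost to distort each partner on the way to the saddle point? The electronic distortion energy of partner A at B3LYP-D3(BJ)/def2-SVP in the gas phase, 4.6 kcal/mol, and that of partner B, 4.0 kcal/mol, are about the same. Set beside those costs, the calculation finds an electronic interaction energy of -14.4 kcal/mol between the two distorted partners at the transition state at B3LYP-D3(BJ)/def2-SVP in the gas phase.

Where do the forming bonds stand at the saddle point? The optimised structure has C3-C7 measuring 2.74 Å at the transition state. The forecast of 2.45 Å for C3-C7 proved 0.29 Å too short. The other forming bond shows C9-C4 measuring 2.43 Å. The forecast of 2.20 Å for C9-C4 proved 0.23 Å too short. For scale, the finished ring has C3-C7 measuring 1.52 Å at the product end of the path and C9-C4 measuring 1.50 Å.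

Now compare the two possible pairings of frontier orbitals: the gap from the HOMO of partner B to the LUMO of partner A at B3LYP-D3(BJ)/def2-SVP, 7.2 eV, is larger than the gap from the HOMO of partner A to the LUMO of partner B at B3LYP-D3(BJ)/def2-SVP, 2.4 eV. Before any talk of charge, you need a convention: the bond orders are of Wiberg's kind, in the IAO basis and the charges are IAO charges, at B3LYP-D3(BJ)/def2-SVP. How much charge has crossed between the partners? Partner A has given up 0.22 e of charge at the transition state, and partner B has taken up 0.22 e of charge at the transition state.

And how far have the two forming bonds come? C3-C7 stands at 9% of its change in bond order at the transition state, and C9-C4 stands at 18% of its change in bond order. The two forming bonds have made 14% of their change in bond order on average. The blind forecast that the transition state would be early holds: the saddle point is early.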